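`[Pd:2]<-1([c:4]2ccc(c(C(OCCn3c([N+](=O)[O-])cnc3C)=O)c2)Cl)([Br:6])(<-[CH:1](=[CH2:5]1)C(OC)=O)<-[C:3]1N(C=CN1C(C)C)C(C)C`

The aryl ring bonded to Pd2 through C4 is the organic partner in your question, and the methyl acrylate held on the same metal through C1 and C5 is the alkene it meets. You asked what it costs that ring to cross onto the alkene. Here is the step, an aryl palladium bromide with methyl acrylate turning into an alkyl palladium bromide: `[Pd:2]<-1([c:4]2ccc(c(C(OCCn3c([N+](=O)[O-])cnc3C)=O)c2)Cl)([Br:6])(<-[CH:1](=[CH2:5]1)C(OC)=O)<-[C:3]1N(C=CN1C(C)C)C(C)C>>[Pd:2]<-12(<-[c:4]3([cH]1c(c(cc3)Cl)C(OCCn1c(ncc1[N+]([O-])=O)C)=O)[CH2:5][C@H:1]2C(=O)OC)(<-[C:3]1N(C(C)C)C=CN1C(C)C)[Br:6]`. Both energies and geometries come from the neural network potential OrbMol v2. Read the ring first: chlorine sits para to C4, and the carbon beside the chlorine carries an ester whose ethyl chain ends in an imidazole ring bearing a nitro group and a methyl group. On the alkene, C1 carries the methyl ester and C5 is the terminal methylene. An arrow in the drawing shows a ligand atom that lends electrons to the metal, and arrows from neighbouring carbons stand together for one side-on hold. At the start Pd2 holds a diisopropyl imidazolylidene carbene and bromide. In the drawing C4-C5 forms while Pd2-C5 breaks, Pd2-C4 loosens and C1-C5 drops from a double to a single bond. The change drawn is an insertion of an alkene into a bond between palladium and an aryl carbon. On Pd2, C4 lies opposite Br6 at the start and C1 opposite C3 at the end, and no rearranged form was examined. Only this one step of the cycle was calculated. At the start the alkene already lies in the plane of the other ligands, and the cost of turning it from an upright form is not counted. In the end form C5 links the ring to C1, and C1 holds the methyl ester and Pd2. The ring that moved stays on Pd2 at the end, side-on through C4 and its neighbour.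

The forecaster saw the structures, the type of step, the method and a remark on the start, but no number. The forecaster reasoned that the carbene, a strong donor opposite the alkene, loosened the alkene's hold on the metal, lifted the starting form and helped insertion along. It judged that aryl carbon C4 stood opposite a weak partner in bromide, and that this kept its bond to palladium fairly strong and short, which resisted migration somewhat. The acrylate ester made the alkene a good acceptor, and the forecaster sent the aryl to the unsubstituted end, C5, leaving palladium on C1 as a stabilised carbon next to the ester. It expected the chloro and ester groups to make the aryl a slightly poorer migrant, yet reasoned that its pi system could still lean toward C5 at the saddle, and it judged the barrier moderate. For a neutral bromide complex it pictured a fairly early-to-central saddle, with Pd2-C4 stretching only a little. On the energy of the whole step it weighed a pi bond traded for a carbon-carbon sigma bond, plus an arene contact at the vacant site that was weak but useful.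

Here is what the calculation found. Follow the new carbon-carbon bond first. In the first minimum C4-C5 is 2.72 Å, at the saddle point 1.96 Å, in the second minimum 1.52 Å. On C4-C5 at the saddle point the forecaster offered 2.05 Å, which is 0.09 Å too long. Pd2-C4 is 2.02 Å in the first minimum and 2.09 Å in the transition state. For Pd2-C4 in the transition state the guess, 2.09 Å, equals what was computed. Pd2-C5 passes from 2.32 Å in the first minimum to 2.31 Å in the transition state and to 2.74 Å in the second minimum. Watch the alkene carbons next. C1-C5 is 1.35 Å in the first minimum, 1.42 Å in the transition structure and 1.52 Å in the second minimum. At the transition state Pd2-C1 is 2.12 Å, in the second minimum 2.07 Å. Around the metal, the other contacts run this way. Pd2-C3 is 1.99 Å in the first minimum, 2.04 Å in the transition state and 2.10 Å in the second minimum. In the first minimum Pd2-Br6 is 2.53 Å, at the saddle point 2.47 Å, in the second minimum 2.44 Å. OrbMol v2 approximates ωB97M-V/def2-TZVPD; a small network taught at that level on like steps corrected the electronic energies. Now to the cost you asked about. Numbers mean gas-phase electronic energy, measured from the starting form. From the first minimum the path to the transition state runs over a barrier of 12.8 kcal/mol. The barrier comes from one starting conformer. On the barrier the forecaster gave 13.0 kcal/mol, which is 0.2 kcal/mol too high. The second minimum sits 11.8 kcal/mol below the first. The forecast of -15.0 kcal/mol for the end minus the start ended up 3.2 kcal/mol too low. That leaves an activation barrier of 24.6 kcal/mol for the way back.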